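The two sides of this step, as drawn, are `C[C:2](=O)[O:7]/[CH:1]=[CH:8]\[C:3](c1ccc(F)cc1)=[O:4]>>C[C:2](=O)[O:4]/[C:3](c1ccc(F)cc1)=[CH:8]\[CH:1]=[O:7]`. On the left, an acetyl group sits on O7, and O7 is joined to C1, a carbon bearing one hydrogen. C1 is double-bonded to C8, which also bears one hydrogen. C8 is joined to C3, a carbonyl carbon that carries O4 and a fluorophenyl ring. On the right, the acetyl group sits on O4, and C1 has become an aldehyde carbon. So O4-C2 forms and O7-C2 breaks. Along the chain between the two oxygens, C3-C8 rises to a double bond and C1-O7 rises to a double bond, while O4-C3 drops to a single bond and C8-C1 drops to a single bond. The fluorophenyl ring stays on C3 throughout.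

The step drawn here, read from left to right, is a 1,5-shift of an acyl group between the two oxygens of an enol ester of a 1,3-dicarbonyl compound.

Two questions are open. How high is the saddle point of this step above the reactant? How far does that number differ from one level of theory to another?

The saddle point and the minima on both sides were optimised at B3LYP-D3(BJ)/def2-SVP; every other level below is a single point on those geometries. Unless something else is named, an energy here is an electronic energy at B3LYP-D3(BJ)/def2-SVP in the gas phase, and a barrier is counted from the reactant at its lowest located minimum.

Begin with the level of the geometries. There the calculation finds a barrier of 13.2 kcal/mol in electronic energy above the reactant at its lowest located minimum at B3LYP-D3(BJ)/def2-SVP in the gas phase. Between the two sides it arrives at a reaction energy in electronic energy between the separate, relaxed molecules of the two sides at B3LYP-D3(BJ)/def2-SVP in the gas phase that comes to 1.3 kcal/mol.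

Next comes a single point with the same functional and another basis set. This single point yields a barrier of 13.1 kcal/mol in electronic energy above the reactant at its lowest located minimum at B3LYP-D3(BJ)/6-31G(d)//B3LYP-D3(BJ)/def2-SVP in the gas phase. For the two sides it returns a reaction energy in electronic energy between the separate, relaxed molecules of the two sides at B3LYP-D3(BJ)/6-31G(d)//B3LYP-D3(BJ)/def2-SVP in the gas phase that comes to 1.6 kcal/mol. Going from B3LYP-D3(BJ)/def2-SVP to B3LYP-D3(BJ)/6-31G(d)//B3LYP-D3(BJ)/def2-SVP, in electronic energy in the gas phase, moves the barrier, counted from the reactant at its lowest located minimum, by 0.1 kcal/mol, which counts as about the same.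

The remaining single point has another functional and another basis set. Here the saddle point carries a barrier of 16.1 kcal/mol in electronic energy above the reactant at its lowest located minimum at ωB97M-V/def2-TZVP//B3LYP-D3(BJ)/def2-SVP in the gas phase. For the two sides there is a reaction energy in electronic energy between the separate, relaxed molecules of the two sides at ωB97M-V/def2-TZVP//B3LYP-D3(BJ)/def2-SVP in the gas phase that comes to 2.7 kcal/mol. Going from B3LYP-D3(BJ)/def2-SVP to ωB97M-V/def2-TZVP//B3LYP-D3(BJ)/def2-SVP, in electronic energy in the gas phase, raises the barrier, counted from the reactant at its lowest located minimum, by 2.9 kcal/mol.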